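The bonds to be made and broken are read from the drawn reaction `COC(=O)[c:6]1c(=O)o[cH:1][cH:9][cH:2]1.c1csc([CH:5]=[CH2:4])c1>>COC(=O)[C@:6]12C(=O)O[C@H:1]([CH:9]=[CH:2]1)[CH2:4][C@@H:5]2c1cccs1`. As drawn, from left to right, this step is a Diels-Alder reaction of a 2-pyrone with an alkene. The pyrone is a six-membered unsaturated lactone with one ring oxygen and one ring carbonyl group. Its carbon C6 stands beside the carbonyl carbon and carries a methyl ester group. C1 stands beside the ring oxygen and carries one hydrogen; C2 and C9 carry one hydrogen each and link C6 to C1. The partner is a thiophene with a vinyl group on the ring carbon next to sulfur: C5 is the vinyl carbon bonded to that ring and carries one hydrogen, and C4 is the methylene end. On the product side, C6-C5 forms and joins the carbon with the ester group to the carbon with the thiophene ring. C1-C4 forms as well and joins the carbon bonded to the ring oxygen to the methylene end. No pair of atoms bonded on the left is parted on the right. With the pyrone drawn in alternating double bonds, C6-C2 drops to a single bond, C9-C1 drops to a single bond, and C2-C9 rises to a double bond. C5-C4 drops to a single bond. The product is a bicyclic lactone with C6 and C1 as bridgeheads, linked by three bridges of two atoms each: the carbonyl carbon with the ring oxygen, C2 with C9, and C5 with C4. C6 now has four carbon neighbours: the ester carbon, the lactone carbonyl carbon, C2 and C5. The drawing specifies a configuration at C6, C1 and C5. By reaction energy is meant the difference between the separate, relaxed molecules of the two sides; the two levels differ in how the energy is computed, not in the structures: the geometries are those of B3LYP-D3(BJ)/def2-SVP; electronic energies in the gas phase are used throughout. This step's reaction energy reads -11.4 kcal/mol at B3LYP/def2-SVP and -24.6 kcal/mol at B3LYP-D3(BJ)/def2-SVP: the reaction energy shifts by -13.2 kcal/mol. In this class, with 317 steps counted, the median shift is -10.4 kcal/mol, with eight of ten between -12.2 kcal/mol and -8.8 kcal/mol; this step is among those counted and lies under that span. With a further step of this class in hand, the class's rule gives that step's reaction energy at B3LYP-D3(BJ)/def2-SVP as the one at B3LYP/def2-SVP less 10.4 kcal/mol, allowing 1.8 kcal/mol, as far as that span reaches from the median; that margin is on the change of level alone. On this step: -11.4 kcal/mol less 10.4 kcal/mol gives -21.8 kcal/mol; the value computed at B3LYP-D3(BJ)/def2-SVP is -24.6 kcal/mol, a gap of 2.8 kcal/mol, outside the margin.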